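Pyrone step, for later: `O=c1o[cH:6][cH:3][cH:5][cH:4]1.CO/[CH:9]=[CH:1]/C#N>>CO[C@@H:9]1[C@@H:6]2OC(=O)[C@@H:4]([CH:5]=[CH:3]2)[C@H:1]1C#N`. Start with the drawn structures. In `O=c1[cH:4][cH:5][cH:3][cH:6]o1` the ring has six atoms, five carbons and one oxygen. C4 sits next to the carbonyl carbon and C6 sits next to the ring oxygen, with C3 and C5 between them. In `CO/[CH:9]=[CH:1]/C#N` each alkene carbon carries one group: C9 has the methoxy group and C1 has the cyano group.

The step drawn here, read from left to right, is a Diels-Alder reaction of a 2-pyrone with an alkene.

Two bonds form, C4-C1 and C6-C9, so the cyano-bearing carbon ends up joined to the carbon beside the carbonyl, and the methoxy-bearing carbon to the carbon beside the ring oxygen. C1-C9 drops to a single bond. C4-C5 and C3-C6 each drop to a single bond, and C5-C3 rises to a double bond. The ester link between C4 and C6 stays in place in the product.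

The saddle point and the minima on both sides were optimised at B3LYP-D3(BJ)/def2-SVP in the gas phase. Every other level is a single point on those structures. How high is the barrier at the geometry's own level? What does the dispersion term do to it? What does each of the other levels do to it? And how negative is the reaction energy at each level?

The level is B3LYP-D3(BJ)/def2-SVP in the gas phase, the energies are given in electronic energy and a barrier is counted from the separated molecules, unless something else is named.

Shifts go down in my notes ahead of the barriers, beginning with the dispersion term. At B3LYP-D3(BJ)/def2-SVP, in electronic energy, the D3(BJ) dispersion term lowers the barrier, counted from the separated molecules, by 11.1 kcal/mol. Now the other levels, one name after another. Set against B3LYP-D3(BJ)/def2-SVP, B3LYP/6-31G(d)//B3LYP-D3(BJ)/def2-SVP raises the barrier, counted from the separated molecules, by 10.5 kcal/mol; both barriers are in electronic energy in the gas phase. Next in my notes, set against B3LYP-D3(BJ)/def2-SVP, M06-2X/6-31G(d)//B3LYP-D3(BJ)/def2-SVP moves the barrier, counted from the separated molecules, by 0.6 kcal/mol: the two values count as about the same; both barriers are in electronic energy in the gas phase. For the third of these names, set against B3LYP-D3(BJ)/def2-SVP, ωB97X-D/6-311+G(d,p)//B3LYP-D3(BJ)/def2-SVP raises the barrier, counted from the separated molecules, by 4.3 kcal/mol; both barriers are in electronic energy in the gas phase.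

Now the barriers themselves, in the same order. The calculation opens with a barrier that comes to 23.1 kcal/mol above the separated molecules, in electronic energy at B3LYP-D3(BJ)/def2-SVP in the gas phase. Then comes a barrier that comes to 34.2 kcal/mol above the separated molecules, in electronic energy at B3LYP/def2-SVP//B3LYP-D3(BJ)/def2-SVP in the gas phase. Next stands a barrier that comes to 33.6 kcal/mol above the separated molecules, in electronic energy at B3LYP/6-31G(d)//B3LYP-D3(BJ)/def2-SVP in the gas phase. After that I have a barrier that comes to 22.5 kcal/mol above the separated molecules, in electronic energy at M06-2X/6-31G(d)//B3LYP-D3(BJ)/def2-SVP in the gas phase. The list closes with a barrier that comes to 27.4 kcal/mol above the separated molecules, in electronic energy at ωB97X-D/6-311+G(d,p)//B3LYP-D3(BJ)/def2-SVP in the gas phase.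

The two sides of the step get their own list, in the same order of levels. It opens with a reaction energy of -14.6 kcal/mol between the separate, relaxed molecules of the two sides, in electronic energy at B3LYP-D3(BJ)/def2-SVP in the gas phase. Then comes a reaction energy of -5.5 kcal/mol between the separate, relaxed molecules of the two sides, in electronic energy at B3LYP/def2-SVP//B3LYP-D3(BJ)/def2-SVP in the gas phase. Next stands a reaction energy of -6.2 kcal/mol between the separate, relaxed molecules of the two sides, in electronic energy at B3LYP/6-31G(d)//B3LYP-D3(BJ)/def2-SVP in the gas phase. After that I have a reaction energy of -22.7 kcal/mol between the separate, relaxed molecules of the two sides, in electronic energy at M06-2X/6-31G(d)//B3LYP-D3(BJ)/def2-SVP in the gas phase. The list closes with a reaction energy of -19.9 kcal/mol between the separate, relaxed molecules of the two sides, in electronic energy at ωB97X-D/6-311+G(d,p)//B3LYP-D3(BJ)/def2-SVP in the gas phase.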